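Study notes, one group changed. Start from what is drawn for the methoxycarbonyloxy member: `C/[CH:8]=[CH:4]/[CH:2]=[CH2:9].COC(=O)OC[CH:1]=[O:5]>>COC(=O)OC[C@H:1]1[C@H:8](C)[CH:4]=[CH:2][CH2:9][O:5]1`. One molecule is the diene `[CH2:9]=[CH:2]/[CH:4]=[CH:8]/C`. Its C8 carries the methyl group, and C9 is the methylene end. The other molecule is the aldehyde `COC(=O)OC[CH:1]=[O:5]`, with C1 and O5 as its carbonyl. Two bonds form, C8-C1 and C9-O5, and a six-membered ring closes. Inside that ring C4-C2 rises to a double bond, C8-C4 and C2-C9 drop to single bonds, and C1-O5 drops to a single bond.

The dimethylcarbamoyl member keeps the same diene and swaps the aldehyde for `CN(C)C(=O)C[CH:1]=[O:5]`. The change sits on the methylene carbon next to C1, so no atom that gains a bond carries the group itself. In one aldehyde that methylene carries an oxygen, and this oxygen carries the carbonyl of the methoxycarbonyloxy group. In the other it carries the amide carbonyl carbon directly, with two methyl groups on the nitrogen.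

From the structures one would expect that oxygen to pull electron density through the short chain and make C1 more electrophilic. The forecaster reasoned that the group's own carbonyl would drain that oxygen and keep it from giving density back. The forecaster argued that the amide carbonyl would pull more softly because its nitrogen lone pair would feed that carbonyl. The forecaster judged that this electronic pull would decide the barrier. The forecaster expected the methoxycarbonyloxy member to have the lower barrier, and it guessed a gap between the two as well.

The level is ωB97M-V/def2-TZVP//B3LYP-D3(BJ)/def2-SVP in the gas phase, the energies are given in electronic energy and a barrier is counted from the separated molecules, unless something else is named. The blind forecast that the methoxycarbonyloxy member would have the lower barrier does not hold: the barrier in electronic energy above the separated molecules at ωB97M-V/def2-TZVP//B3LYP-D3(BJ)/def2-SVP in the gas phase for the dimethylcarbamoyl member, 24.7 kcal/mol, is lower than that for the methoxycarbonyloxy member, 25.9 kcal/mol. For the size of that gap, the blind forecast of 1.5 kcal/mol for the gap by which the methoxycarbonyloxy member would lie below the other, both barriers taken in electronic energy above the separated molecules at ωB97M-V/def2-TZVP//B3LYP-D3(BJ)/def2-SVP in the gas phase, came out 2.7 kcal/mol too large. Written as one difference, the barrier in electronic energy above the separated molecules at ωB97M-V/def2-TZVP//B3LYP-D3(BJ)/def2-SVP in the gas phase of the methoxycarbonyloxy member lies 1.2 kcal/mol above that of the dimethylcarbamoyl member.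

Now the transition states: in both members the reacting atoms form a ring of six atoms, and the approach is exo. The bond orders are of Wiberg's kind, in the IAO basis, at B3LYP-D3(BJ)/def2-SVP. The bond to look at is C8-C1, at the carbon carrying the changed methylene. Then comes C9-O5, at the oxygen of the same carbonyl, and then how evenly the two run. Side by side, the two members are about the same in the mean share of their change in bond order that the two forming bonds have made, the share of its change in bond order that C8-C1 has made, the share of its change in bond order that C9-O5 has made and the synchronicity, all at the transition state. Along the path, the transition state is central in both members.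

The step ends at the products `COC(=O)OC[C@@H]1OCC=C[C@H]1C` and `C[C@@H]1C=CCO[C@H]1CC(=O)N(C)C`, and there the reaction energy in electronic energy between the separate, relaxed molecules of the two sides at ωB97M-V/def2-TZVP//B3LYP-D3(BJ)/def2-SVP in the gas phase for the dimethylcarbamoyl member, -27.3 kcal/mol, and that for the methoxycarbonyloxy member, -27.0 kcal/mol, are about the same. A second pair of barriers for these notes: the barrier in electronic energy above the separated molecules at B3LYP-D3(BJ)/def2-SVP in the gas phase for the dimethylcarbamoyl member, 18.1 kcal/mol, and that for the methoxycarbonyloxy member, 19.0 kcal/mol, are about the same.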